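`CS[C:4](=[S:6])[O:3][C@H:1](C=O)[CH:2](C)C`

Notes to self on one elimination step, worked from the drawing.

C1 carries the aldehyde group and O3, and its neighbour C2 carries two methyl groups and H2. O3 links C1 to C4, and C4 holds the thiocarbonyl sulfur S6 and a methylthio group. So S6 and H2 sit on opposite ends of one chain of atoms, with O3, C1 and C2 between them. As drawn: `CS[C:4](=[S:6])[O:3][C@H:1](C=O)[CH:2](C)C>>CS[C:4]([SH:6])=[O:3].C[C:2](C)=[CH:1]C=O`. As drawn, from left to right, this step is a Chugaev elimination. C2 and C1 end up in `C[C:2](C)=[CH:1]C=O`, and S6 ends up carrying the former H2 in `CSC(=O)S`.

Reading the drawing, H2-S6 forms, H2-C2 breaks and C1-O3 breaks. C2-C1 rises to a double bond, O3-C4 rises to a double bond, and C4-S6 drops to a single bond. At the transition state the reacting atoms form a ring of six atoms.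

The forecaster reasoned that the two methyl groups on C2 would spread the positive charge building on the two carbons as O3 departs. It reasoned that the new double bond would be conjugated with the aldehyde group and would bring the transition state down. The forecaster argued that the aldehyde group would also resist cation-like character at C1 and would hold back the loosening of C1-O3. The forecaster concluded that the barrier should be somewhat lowered on balance. It expected H2-S6 to change before H2-C2. The forecaster judged that the balance of partly formed and partly broken bonds would put the transition state midway. It expected one saddle with no intermediate and a path in a single stage.

Now the path itself. Unless something else is named, an energy here is an electronic energy at B3LYP-D3(BJ)/def2-SVP in the gas phase and a barrier is counted from the minimum at the reactant end of the path. For the bonds, bond orders are Wiberg bond orders in the IAO basis.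

Start with S6 facing H2, and with C1-O3. 25% into the stretch of the path in which the bonds change, the electronic energy at B3LYP-D3(BJ)/def2-SVP in the gas phase stands at 25.5 kcal/mol above the minimum at the reactant end of the path; H2-S6 is 2.06 Å long (bond order 0.08), H2-C2 is 1.09 Å long (0.84), C1-O3 is 1.60 Å long (0.78).

Where does the transition state lie? The transition state comes at 61% of the stretch of the path in which the bonds change. The blind forecast that the transition state would be central holds: early or late is judged here by the bond orders: on average the three forming and breaking bonds have come 41% of their way at the transition state (early under 40%, late over 60%), which makes it central; the place on the way, in per cent of the stretch, is a second measure. At the transition state, C1-O3 is further along than H2-S6, and at the transition state, H2-C2 is less advanced than C1-O3.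

Do H2-S6 and H2-C2 change together or one after the other? The blind forecast that H2-S6 would change before H2-C2 along the path does not hold: along the path H2-C2 and H2-S6 change together. H2-S6 reaches half of its change at 71% of the stretch of the path in which the bonds change, and H2-C2 reaches half of its change at 70% of that stretch. For the carbon-oxygen bond, C1-O3 reaches half of its change at 53% of that stretch.

Next, the height of the saddle. The climb comes out as a barrier of 42.2 kcal/mol at ωB97M-V/def2-TZVP//B3LYP-D3(BJ)/def2-SVP in the gas phase, in electronic energy, above the minimum at the reactant end of the path. Right beside it stands a barrier of 37.0 kcal/mol at B3LYP-D3(BJ)/def2-SVP in the gas phase, in electronic energy, above the minimum at the reactant end of the path. The blind forecast of 34.0 kcal/mol for the barrier in electronic energy above the minimum at the reactant end of the path at B3LYP-D3(BJ)/def2-SVP in the gas phase proved 3.0 kcal/mol too low.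

How many stages does the path have? The blind forecast that the path would run in one stage holds: the path has a single stage.

On to H2 between S6 and C2, and to O3 on C1. 75% into the stretch of the path in which the bonds change, the electronic energy at B3LYP-D3(BJ)/def2-SVP in the gas phase stands at 32.0 kcal/mol above the minimum at the reactant end of the path; H2-S6 is 1.54 Å long (bond order 0.66), H2-C2 is 1.54 Å long (0.26), C1-O3 is 2.16 Å long (0.12).

The point at 75% of that stretch is not the path's end: its energy stands 35.7 kcal/mol above the minimum at the product end of the path. The calculation gives a -3.7 kcal/mol reaction energy at B3LYP-D3(BJ)/def2-SVP in the gas phase, in electronic energy, between the minima at the two ends of the path.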